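A: In `COC(OC)[C:9]1=[CH:2][C@@H:3](C)[N:6]=[N:1][CH2:5]1>>COC(OC)[C:9](/[CH:2]=[CH:3]/C)=[CH2:5].[N:6]#[N:1]`, two bonds have to break, C3-N6 and C5-N1, and no bond has to form between atoms that start apart.

B: Walk me round the reactant. What does the ring hold?

A: Six atoms as drawn, in the order C9, C2, C3, N6, N1, C5, and back to C9. C2-C9 is a carbon-carbon double bond and N1-N6 a nitrogen-nitrogen double bond, with single bonds everywhere else in the ring. C3 carries the methyl group and is a stereocentre. C5 is a methylene. C9 carries the dimethoxymethyl group.

B: N1 and N6 are bonded to each other. Do they leave as one molecule?

A: Yes. N6 is tied to the carbons only through C3-N6, and N1 only through C5-N1. With those two bonds gone the pair stands free as dinitrogen, and N1-N6 rises to a triple bond.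

B: And the four ring carbons?

A: They remain as a chain, C5, C9, C2, C3. C9-C5 rises to a double bond, C3-C2 rises to a double bond, and C2-C9 drops to a single bond. The product is the diene `C=C(/C=C/C)C(OC)OC`.

B: What becomes of the groups on that chain?

A: The methyl group stays on C3, but C3 is no stereocentre in the diene. Across C3-C2 the methyl group and C9 stand trans as drawn. The dimethoxymethyl group stays on C9 untouched.

B: Then every one of the six ring bonds changes, and the ring is gone. How high is the pass on the way there?

A: Each number in a solvent rests on single points at the gas-phase geometries, in electronic energy at B3LYP-D3(BJ)/def2-SVP, and is set against the gas phase; the barrier is counted from the minimum at the reactant end of the path; up to 0.5 kcal/mol counts as about the same. The calculation finds a barrier of 8.2 kcal/mol in the gas phase for this step.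

B: In acetonitrile the conductor-like model raises the barrier by 2.0 kcal/mol and SMD raises it by 2.6 kcal/mol.

A: In toluene the conductor-like model raises the barrier by 1.1 kcal/mol and SMD raises it by 1.4 kcal/mol.

B: In the conductor-like model the barrier comes out 0.9 kcal/mol higher in acetonitrile than in toluene.

A: The charges are IAO charges. The labelled atoms are the six ring atoms as drawn, C2, C3, C5, C9, N1 and N6, and the bonds that change at them are C3-N6 and C5-N1, which break, and C3-C2, C9-C5, N1-N6 and C2-C9, which change in order.

B: The labelled atoms bear about as much charge, whatever its sign, at the transition state as at the reactant end of the path. Take 100 steps computed alike whose labelled atoms bear about as much charge, signs aside, at the transition state: acetonitrile in the conductor-like model lowers the barrier in 51 of them, leaves it about the same in 33 and raises it in 16; this step is among the 16 with the higher barrier; in SMD acetonitrile raises this step's barrier.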